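The bonds that have to be made and broken carry their atom labels in the reaction `C[C:5](=O)[NH:1][C:6](=O)[C@H:9](N)O>>C[C:5](=O)[C@H:9](N)O.O=[C:6]=[NH:1]`. The steps classed with this one are steps that start from one molecule, taken from two public data sets and computed anew; they share one pattern of bonds with it: a carbon-carbon bond forms, a carbon-carbon bond breaks, a carbon-nitrogen bond breaks and a carbon-nitrogen single bond becomes a double bond. For the class it counts which bonds change and which of them share an atom, nothing else in the molecule; no member has more than 10 non-hydrogen atoms. The reactant is one open-chain molecule, an imide: N1 bears a hydrogen and stands between two carbonyl carbons, C5 and C6. C5 belongs to an acetyl group, with a methyl group and its carbonyl oxygen as its other neighbours. C6 carries its own carbonyl oxygen and links N1 to C9. C9 is a stereocentre, and beside C6 it bears a hydrogen, an amino group and a hydroxyl group. In the step, C9-C5 forms; C9-C6 breaks, and N1-C5 breaks as well. N1-C6 rises to a double bond. The atoms C5, N1, C6 and C9 make up the ring of reacting atoms at the saddle point, a ring of four atoms. One molecule gives two. The new carbon-carbon bond belongs to `C[C:5](=O)[C@H:9](N)O`, a methyl ketone in which the carbonyl carbon C5 now bears C9 in place of N1. The other product is isocyanic acid, `[NH:1]=[C:6]=O`, in which C6 now bears double bonds to N1 and to its oxygen. Both barriers are electronic energies in the gas phase, counted from the minimum at the reactant end of the path, on geometries from B3LYP-D3(BJ)/def2-SVP. This step's barrier reads 88.0 kcal/mol at M06-2X/def2-TZVP and 88.3 kcal/mol at ωB97M-V/def2-TZVP, a move by +0.3 kcal/mol. That move has a median of -0.3 kcal/mol in its class (162 steps computed alike) and runs from -1.4 kcal/mol to +1.0 kcal/mol in eight of ten: this step lies inside that span. The class's median move is small, -0.3 kcal/mol, so it is the allowance that counts; for a next step computed alike expect the barrier at ωB97M-V/def2-TZVP within 1.3 kcal/mol of its barrier at M06-2X/def2-TZVP plus the class's median: eight of ten or more of the counted steps lay inside. If nothing is added, this step's barrier at M06-2X/def2-TZVP is 0.3 kcal/mol off the one at ωB97M-V/def2-TZVP; adding the median gives 87.7 kcal/mol and leaves 0.6 kcal/mol: within the allowance; for this one step adding the median widens the miss. This step is one of the 162 steps counted.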